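`C[C:2]#[N+:3][N-:5][C:7](C(F)(F)F)=[CH2:4]`

A methyl group sits on C2 and a trifluoromethyl group on C7 in the step as drawn: `C[C:2]#[N+:3][N-:5][C:7](C(F)(F)F)=[CH2:4]>>C[C:2]1=[N:3][N:5]=[C:7](C(F)(F)F)[CH2:4]1`. As drawn, from left to right, this step is a 1,5-electrocyclisation of an N-vinyl nitrile imine.

The reactant, `[CH2:4]=[C:7]([N-:5][N+:3]#[C:2]C)C(F)(F)F`, is an open chain that runs from C2 through N3, N5 and C7 to C4. C2 bears the methyl group and is joined to N3 by a triple bond. N3 carries a formal positive charge and N5 a formal negative charge. Neither nitrogen bears a hydrogen or any other group: each has its two neighbours in the chain and nothing else. N5 is joined to C7 by a single bond. C7 bears the trifluoromethyl group and is joined to C4 by a double bond. C4 is a methylene end with two hydrogens and no other group. C2 and C4, the two ends of the chain, share no bond in the reactant.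

In the step, C2-C4 forms, and this new bond joins the two ends of the chain. C7-C4 drops to a single bond. N5-C7 rises to a double bond. The triple bond C2-N3 becomes a double bond. N3-N5 is drawn as a single bond in both structures. No bond to a hydrogen, to the methyl group or to the trifluoromethyl group is among those that change.

The product, `C[C:2]1=[N:3][N:5]=[C:7](C(F)(F)F)[CH2:4]1`, has a new five-membered ring of three carbons and two adjacent nitrogens, and it carries no formal charge. C4 is now a ring methylene, bonded to both C2 and C7.

Both barriers count from the reactant at its lowest located minimum, at B3LYP-D3(BJ)/def2-SVP in the gas phase, with geometries and harmonic frequencies of that level; in this class one molecule passes through the saddle point. Added here is the change in zero-point energy, the energy that a molecule's vibrations keep even at absolute zero. The barrier goes from 20.1 kcal/mol in electronic energy to 19.4 kcal/mol with zero-point energy: by -0.7 kcal/mol. Over 99 counted reactions of the class: a median of -0.7 kcal/mol, -0.8 kcal/mol to -0.5 kcal/mol for four in five. Among these reactions a correction of -0.7 kcal/mol brought the electronic barrier to the one with zero-point energy, within a margin of 0.2 kcal/mol, in at least four cases in five. Here: 19.4 kcal/mol with the median correction, 19.4 kcal/mol by the calculation: 0.0 kcal/mol apart, inside the margin.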